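Notes on this ring closure, reacting ends to start with. `[CH:5]#[N+:8][S-:3]` is a nitrile sulfide, a chain of three heavy atoms: C5 carries one hydrogen and no other group, N8 in the middle carries the formal plus charge, and S3 at the other end carries the formal minus charge. C5 and N8 are joined by a triple bond, and S3 hangs on N8 by a single bond. `CC(C)(C)C(=O)[CH:4]=[CH2:6]` is a vinyl ketone: C6 is the methylene end of the double bond, and C4 is the inner alkene carbon, with one hydrogen and the carbonyl carbon on it. A tert-butyl group stands on the other side of that carbonyl, two bonds away from C4. The acyl substituent therefore stands on one reacting carbon of the double bond, and the other end has hydrogens alone.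

The step as drawn is `[CH:5]#[N+:8][S-:3].CC(C)(C)C(=O)[CH:4]=[CH2:6]>>CC(C)(C)C(=O)[C@H:4]1[S:3][N:8]=[CH:5][CH2:6]1`. Reading across the arrow, the two ends of the three-atom chain meet the two ends of the double bond. The new ring runs S3, N8, C5, C6, C4 and back to S3, five atoms, as drawn in `CC(C)(C)C(=O)[C@@H:4]1[CH2:6][CH:5]=[N:8][S:3]1`. C5-C6 forms and S3-C4 forms in the same step. C5-N8 drops to a double bond, and C6-C4 drops to a single bond. The product carries no formal charges, and C4 now has four different substituents: hydrogen, S3, C6 and the acyl carbon. At the saddle point between the complex and the ring, the ketone's carbonyl group is s-cis to the reacting C6-C4 double bond.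

How high does that saddle point stand above the complex?

Each number in a solvent rests on single points at the gas-phase geometries, in electronic energy at B3LYP-D3(BJ)/def2-SVP, and is set against the gas phase; the barrier is counted from the complex of the two partners; up to 0.5 kcal/mol counts as about the same. For this ring closure the calculation finds a barrier of 7.2 kcal/mol in the gas phase. In acetonitrile the conductor-like model lowers the barrier by 1.1 kcal/mol and SMD lowers it by 1.1 kcal/mol. In toluene the conductor-like model lowers the barrier by 0.5 kcal/mol and SMD lowers it by 0.3 kcal/mol: both count as about the same as in the gas phase. Of the two solvents in the conductor-like model, acetonitrile gives the lower barrier, by 0.6 kcal/mol. The charges are IAO charges. The labelled atoms are S3, N8 and C5 of the nitrile sulfide chain and C4 and C6 of the vinyl ketone double bond: C5-C6 and S3-C4 form, C5-N8 drops to a double bond and C6-C4 drops to a single bond. At the transition state the labelled atoms bear about as much charge, signs aside, as at the reactant end of the path. In every 100 steps computed alike whose labelled atoms bear about as much charge, signs aside, at the transition state, acetonitrile in the conductor-like model lowers the barrier in 47, raises it in 18 and leaves it about the same in 35: this step belongs to the 47 with the lower barrier; in SMD acetonitrile lowers this step's barrier.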